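Question: what does each side of the step `C1CC12[CH:2]=[CH:3][CH:5]=[CH:7]2.C[C:9](c1ccccc1)=[S:4]>>C[C@@:9]1(c2ccccc2)[C@H:2]2C3(CC3)[C@H:7]([CH:5]=[CH:3]2)[S:4]1` hold, and which bonds are new on the product side?

The ring of six atoms in which the bonds change runs C2, C3, C5, C7, S4, C9; four of its carbons come from `C1CC12[CH:2]=[CH:3][CH:5]=[CH:7]2`, its remaining carbon and its sulfur come from `C[C:9](c1ccccc1)=[S:4]`, and it closes in the single product `C[C@@:9]1(c2ccccc2)[C@H:2]2C3(CC3)[C@H:7]([CH:5]=[CH:3]2)[S:4]1`. As drawn, from left to right, this step is a hetero-Diels-Alder reaction of a diene with a thiocarbonyl compound.

The diene is a five-membered carbon ring with the double bonds C2-C3 and C5-C7, linked through the single bond C3-C5. Its fifth ring atom, standing between C2 and C7, is a spiro carbon shared with a cyclopropane ring. The thiocarbonyl compound has its double bond between C9 and S4, and C9 bears a methyl group and a phenyl group. Two bonds form: C2-C9 joins one end of the diene to the thiocarbonyl carbon, and C7-S4 joins the other end to the sulfur. On the product side C9-S4 drops to a single bond, as do C2-C3 and C5-C7, while C3-C5 rises to a double bond. The spiro carbon now bridges C2 and C7 across the six-membered ring, and the product is bicyclic, with the cyclopropane ring on its one-carbon bridge. C2, C7 and C9 are drawn as stereocentres, each with a defined configuration.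

In this class two molecules become one; a single level serves throughout, B3LYP-D3(BJ)/def2-SVP in the gas phase, for geometries and harmonic frequencies too; both reaction energies are differences between the separate, relaxed molecules of the two sides, product side less reactant side; ideal gases, 1 atm for each species, 298.15 K: so the free energies are defined; the entropy term is the step's change of entropy times minus the temperature, and entropy that is lost gives that term a plus sign. In electronic energy the reaction energy is -18.1 kcal/mol, in free energy -1.0 kcal/mol: this step's correction comes to +17.1 kcal/mol. The entropy term, taken alone, is +15.0 kcal/mol: joining two molecules into one turns translation and rotation into vibration; zero-point energy and thermal enthalpy make up the other +2.1 kcal/mol of the correction. For the 30,148 computed steps of whatever class in which two molecules become one, the largest with 28 non-hydrogen atoms, the correction has a median of +18.1 kcal/mol, and four in five lie between +16.0 kcal/mol and +19.8 kcal/mol; where no class is known, the rule by the count of molecules serves: add 18.1 kcal/mol to the electronic reaction energy and keep a margin of 2.1 kcal/mol. The margin is too narrow for some kinds of joining, though, whose correction is only about 15 kcal/mol. Within the class, over 160 counted steps, the correction has its median at +17.9 kcal/mol; +16.9 kcal/mol to +18.9 kcal/mol holds four of five; the step told here stands inside that range. On a further step of the class the estimate of the reaction energy in free energy is its electronic reaction energy plus 17.9 kcal/mol, with a margin of 1.0 kcal/mol, that range's farthest reach from its median, which covers at least four in five of the counted steps; a margin here is on the correction alone, not on the reaction energy's own accuracy. This step by the count of molecules: 0.0 kcal/mol, against -1.0 kcal/mol from the calculation, a gap of 1.0 kcal/mol, inside the count's margin of 2.1 kcal/mol. The class's rule yields -18.1 kcal/mol plus 17.9 kcal/mol, that is -0.2 kcal/mol, and leaves 0.8 kcal/mol to the computed -1.0 kcal/mol: inside the class's margin of 1.0 kcal/mol; of the two the class's rule lands nearer.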